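Study note, straight from the drawing. `C/[CH:5]=[CH:4]/[CH:6]=[O:9]` is an unsaturated aldehyde with a methyl group on C5, and its aldehyde carbon C6 carries the oxygen O9. `C[C:3](C)=[CH:7]c1ccco1` is an alkene with two methyl groups on C3, while C7 bears a furan ring, attached through the ring carbon next to the furan oxygen. The product side is one molecule, `C[C@@H:5]1[CH:4]=[CH:6][O:9][C@@H:7](c2ccco2)[C:3]1(C)C`. The step drawn here, read from left to right, is a hetero-Diels-Alder reaction of a heterodiene with an alkene.

In the aldehyde, the chain O9, C6, C4, C5 is the heterodiene, with double, single and double bonds in that sequence. The alkene contributes C3 and C7. Two bonds are new on the product side. C5-C3 forms between the methyl-bearing end of the chain and the carbon with two methyl groups. O9-C7 forms between the aldehyde oxygen and the carbon with the furan ring. C5-C4 drops to a single bond. C6-O9 drops to a single bond. C3-C7 drops to a single bond. C4-C6 rises to a double bond, and with O9 attached at C6 this makes an enol ether unit. The new ring has six members, five carbons and one oxygen. C3 ends as a quaternary carbon, and C5 and C7 are stereocentres as drawn.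

Throughout this class two molecules become one; energies, geometries and harmonic frequencies alike come from B3LYP-D3(BJ)/def2-SVP, gas phase; both reaction energies are taken between the separate, relaxed molecules of the two sides, the reactant side's energy being taken off the product side's; free energies are for ideal gases at 298.15 K, each species at 1 atm. This step has an electronic reaction energy of -19.7 kcal/mol; in free energy it stands at 0.8 kcal/mol: a correction of +20.5 kcal/mol. Two molecules end as one, so free motion has turned into vibration: the entropy term alone comes to +16.7 kcal/mol; the rest of the correction, +3.8 kcal/mol, is zero-point energy and thermal enthalpy. Across all classes, over 22,021 computed steps in which two molecules become one (none larger than 28 non-hydrogen atoms), the corrections centre on a median of +18.1 kcal/mol, with four in five between +16.1 kcal/mol and +19.7 kcal/mol; without a class to go by, the estimate is the electronic reaction energy plus 18.1 kcal/mol, give or take 2.0 kcal/mol. The margin is too narrow for some kinds of joining, though, whose correction is only about 15 kcal/mol. Narrowed to this class (174 counted steps) the median correction is +19.1 kcal/mol and four in five fall between +18.3 kcal/mol and +19.8 kcal/mol; the step told here stands over that range. With the class known, add 19.1 kcal/mol to a further step's electronic reaction energy to get the one in free energy, with a margin of 0.8 kcal/mol, that range's farthest reach from its median; what the margin covers is the correction's spread, not the error of a reaction energy. This step by the coarser rule: -1.6 kcal/mol, against 0.8 kcal/mol from the calculation, a gap of 2.4 kcal/mol, outside that rule's margin of 2.0 kcal/mol. The class's rule yields -19.7 kcal/mol plus 19.1 kcal/mol, that is -0.6 kcal/mol, and leaves 1.4 kcal/mol to the computed 0.8 kcal/mol: outside the class's margin of 0.8 kcal/mol; of the two the class's rule lands nearer. On the same geometries ωB97M-V/def2-TZVP gives this step an electronic reaction energy of -23.9 kcal/mol. In free energy that makes -3.4 kcal/mol, so the sign there depends on the level.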